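The groups at the reacting atoms can be read from the drawing of `FC(F)(F)[C:7]1=[CH:6][C@H:9]2O[C@@H:2]1[CH:8]=[CH:5]2>>FC(F)(F)[C:7]#[CH:6].o1[cH:9][cH:5][cH:8][cH:2]1`: a trifluoromethyl group stands on the alkene carbon C7, a hydrogen stands on its alkene partner C6, and C7 and C6 are bonded to the bridgehead carbons C2 and C9 respectively, each of which carries one hydrogen and the bridging oxygen. The step drawn here, read from left to right, is a retro-Diels-Alder loss of an alkyne from a 7-oxanorbornadiene to a furan. The reactant `FC(F)(F)[C:7]1=[CH:6][C@@H:9]2[CH:5]=[CH:8][C@H:2]1O2` is bicyclic: a six-membered carbon ring of C2, C7, C6, C9, C5 and C8 is spanned by one oxygen between C2 and C9, and C8 and C5 form another carbon-carbon double bond, each with one hydrogen. The product side holds two molecules: the terminal alkyne `[CH:6]#[C:7]C(F)(F)F`, which contains C7 and C6 and the trifluoromethyl group, and furan `[cH:8]1[cH:5][cH:9]o[cH:2]1`, a five-membered ring of the oxygen, C9, C5, C8 and C2. Two bonds break, C9-C6 and C2-C7, and no pair of atoms is newly joined. C7-C6 rises to a triple bond. With furan written with localised double bonds, C9-C5 and C8-C2 rise to double bonds, and C5-C8 drops to a single bond. The comparison is of electronic energies in the gas phase; only the level of the energy changes: the geometries are those of B3LYP-D3(BJ)/def2-SVP; reaction energies are differences between the separate, relaxed molecules of the two sides. At M06-2X/def2-TZVP this step's reaction energy is 17.3 kcal/mol; at ωB97M-V/def2-TZVP it is 21.4 kcal/mol; the shift is +4.1 kcal/mol. Within the class, over 242 counted steps, the same change of level shifts the reaction energy by +4.5 kcal/mol in the median, by +3.7 kcal/mol to +5.5 kcal/mol in eight of ten; this step, one of those counted, lies inside that span. Given a further step of the class, the estimate of the reaction energy at ωB97M-V/def2-TZVP is the value at M06-2X/def2-TZVP plus 4.5 kcal/mol, give or take 1.0 kcal/mol, that span's farthest reach from its median; it is the shift's spread that the margin measures: how near either level comes to the true value is another matter. This step by the rule: 17.3 kcal/mol plus 4.5 kcal/mol comes to 21.8 kcal/mol, against 21.4 kcal/mol at ωB97M-V/def2-TZVP, a gap of 0.4 kcal/mol, inside the margin.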